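`O=[C:2]=[CH:1]Cl.CC(C)=[C:5]=[O:6]`

C1-C5 forms and C2-O6 forms, and C1-C2 drops to a single bond and C5-O6 drops to a single bond; those are the four changes to write down for this reaction, and no bond comes away entirely. The partners are two ketenes. One is chloroketene, `O=[C:2]=[CH:1]Cl`: C2 is its central carbon, carrying the carbonyl oxygen, and C1 is its end carbon, carrying one chlorine and one hydrogen. The other is dimethylketene, `CC(C)=[C:5]=[O:6]`: C5 is its central carbon, O6 is its oxygen, and the end carbon, which has no label, carries the two methyl groups. Chloroketene takes part through its carbon-carbon double bond, and dimethylketene through its carbon-oxygen double bond. The other double bond of dimethylketene, from C5 out to the unlabelled carbon, is drawn the same on both sides of the arrow. Written out with labels, the reaction is `O=[C:2]=[CH:1]Cl.CC(C)=[C:5]=[O:6]>>CC(C)=[C:5]1[C@@H:1](Cl)[C:2](=O)[O:6]1`. The product is `CC(C)=[C:5]1[C@@H:1](Cl)[C:2](=O)[O:6]1`, a cyclic ester, and every atom of the two ketenes is in it. Its ring has four atoms. Going round from C5, the ring runs to C1, on to C2, on to O6 and back to C5. The chlorine and the hydrogen stay on C1, now a ring carbon and the one stereocentre of the product as drawn. The carbonyl left in the product belongs to chloroketene: C2 keeps its oxygen outside the ring. The carbonyl of dimethylketene is gone, and its oxygen O6 is now the ring oxygen, joined to C2 and C5. The two methyl groups stay on the unlabelled carbon, which sits outside the ring, double-bonded to C5, as an isopropylidene group.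

For this reaction's class there is a card, counted over 44 reactions that we computed ourselves; as drawn, each is a [2+2] cycloaddition of two ketenes to a 4-alkylidene beta-lactone (the diketene type), and each has a path that joins its two ends; all of them pair ketene or a monosubstituted ketene with a disubstituted ketene, come from parent structures in which the group on the end carbon of one ketene and the second group, beside methyl, on the end carbon of the other are varied, and have 8 to 10 non-hydrogen atoms in all. A barrier counts from the separated molecules; all energies are electronic, at ωB97M-V/def2-TZVP//B3LYP-D3(BJ)/def2-SVP in the gas phase. The card's median barrier is 15.7 kcal/mol, and eight of ten of its barriers lie between 9.5 kcal/mol and 20.2 kcal/mol. With each member left out in turn, the median of the others misses its barrier by 3.5 kcal/mol on the mean and comes within two kcal/mol for 43% of them. This reaction's own estimate, made without it, is 15.5 kcal/mol. The calculation gives a barrier of 19.3 kcal/mol. That lies inside the span of the card's middle eight tenths. The estimate is 3.8 kcal/mol too low; this miss is about as large as the card's mean error, 3.5 kcal/mol. At the saddle point, for C1-C5 the card's middle eight tenths run from 1.63 Å to 2.05 Å, the card's estimate is 1.91 Å, the calculated length 2.02 Å; for C2-O6 the card's middle eight tenths run from 2.18 Å to 2.51 Å, the card's estimate is 2.42 Å, the calculated length 2.11 Å. The saddle point is early, judged by how far the bond changes have come.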